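In `COC[C:7]([N-:6][N+:4]#[C:10]C)=[C:8](C)[CH3:5]>>COC/[C:7](=[N:6]/[N:4]=[CH:10]/C)[C:8](C)=[CH2:5]`, H5-C10 forms and H5-C5 breaks. One hydrogen travels from C5 to C10. What happens to the chain between them? C5-C8 rises to a double bond, C8-C7 drops to a single bond and C7-N6 rises to a double bond. N4-C10, drawn triple on the left, is drawn double on the right, and the formal charges on N4 and N6 are gone from the product.

As drawn, from left to right, this step is a [1,6] shift of hydrogen from a methyl group, cis to the dipole on the far carbon of the vinyl group, to the nitrile carbon of an N-vinyl nitrile imine, giving an azine. This shift is one of two rival steps of this nitrile imine, and this calculation does not show it to beat the other, ring closure to a 4H-pyrazole.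

How high is the barrier to this shift? And is that one number, or several, once you vary the kind of energy, the level and the medium? You need a convention to start from: unless something else is named, an energy here is an electronic energy at ωB97M-V/def2-TZVP on geometries from B3LYP-D3(BJ)/def2-SVP in the gas phase and a barrier is counted from the reactant at its lowest located minimum. On that footing, the saddle point stands at a 24.6 kcal/mol barrier above the reactant at its lowest located minimum, in electronic energy at ωB97M-V/def2-TZVP//B3LYP-D3(BJ)/def2-SVP in the gas phase.

Now go through the kinds of energy. What does zero-point energy do? The calculation places the saddle point at a 22.0 kcal/mol barrier above the reactant at its lowest located minimum, in electronic energy with zero-point energy at ωB97M-V/def2-TZVP//B3LYP-D3(BJ)/def2-SVP in the gas phase. Beside that, going from electronic energy to electronic energy with zero-point energy at B3LYP-D3(BJ)/def2-SVP in the gas phase lowers the barrier, counted from the reactant at its lowest located minimum, by 2.6 kcal/mol.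

Next comes enthalpy. The enthalpy of activation is the heat taken up at constant pressure in going from the reactant to the saddle point. For this step you get a 21.1 kcal/mol barrier above the reactant at its lowest located minimum, in enthalpy at ωB97M-V/def2-TZVP//B3LYP-D3(BJ)/def2-SVP in the gas phase. Alongside it, going from electronic energy to enthalpy at B3LYP-D3(BJ)/def2-SVP in the gas phase lowers the barrier, counted from the reactant at its lowest located minimum, by 3.5 kcal/mol.

And free energy? With harmonic modes, the shift has a 23.5 kcal/mol barrier above the reactant at its lowest located minimum, in free energy (harmonic, 1 atm) at ωB97M-V/def2-TZVP//B3LYP-D3(BJ)/def2-SVP in the gas phase. Treat the low modes differently and you have a 23.1 kcal/mol barrier above the reactant at its lowest located minimum, in free energy (low modes after Grimme, 1 atm) at ωB97M-V/def2-TZVP//B3LYP-D3(BJ)/def2-SVP in the gas phase. Beside that, going from electronic energy to free energy (low modes after Grimme, 1 atm) at B3LYP-D3(BJ)/def2-SVP in the gas phase lowers the barrier, counted from the reactant at its lowest located minimum, by 1.5 kcal/mol. What about the standard state? The harmonic treatment then yields a 23.5 kcal/mol barrier above the reactant at its lowest located minimum, in free energy (harmonic, 1 M) at ωB97M-V/def2-TZVP//B3LYP-D3(BJ)/def2-SVP in the gas phase. The other treatment yields a 23.1 kcal/mol barrier above the reactant at its lowest located minimum, in free energy (low modes after Grimme, 1 M) at ωB97M-V/def2-TZVP//B3LYP-D3(BJ)/def2-SVP in the gas phase. In the same way, going from electronic energy to free energy (low modes after Grimme, 1 M) at B3LYP-D3(BJ)/def2-SVP in the gas phase lowers the barrier, counted from the reactant at its lowest located minimum, by 1.5 kcal/mol.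

Now keep the structures and vary the level. Keeping the structures of the saddle point and of the minima on both sides as B3LYP-D3(BJ)/def2-SVP gave them, the barrier in electronic energy above the reactant at its lowest located minimum in the gas phase is 22.8 kcal/mol at B3LYP-D3(BJ)/def2-SVP, 23.6 kcal/mol at B3LYP/6-31G(d), 22.1 kcal/mol at B3LYP-D3(BJ)/6-31G(d) and 24.6 kcal/mol at ωB97M-V/def2-TZVP. Take the shifts one at a time: set against B3LYP-D3(BJ)/def2-SVP, B3LYP/6-31G(d)//B3LYP-D3(BJ)/def2-SVP moves the barrier, counted from the reactant at its lowest located minimum, by 0.8 kcal/mol: the two values count as about the same; both barriers are in electronic energy in the gas phase. And the other: set against B3LYP-D3(BJ)/def2-SVP, B3LYP-D3(BJ)/6-31G(d)//B3LYP-D3(BJ)/def2-SVP moves the barrier, counted from the reactant at its lowest located minimum, by 0.7 kcal/mol: the two values count as about the same; both barriers are in electronic energy in the gas phase.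

Last, the medium: does a continuum around the molecule move the barrier? For one solvent, the barrier, counted from the reactant at its lowest located minimum, moves by 0.1 kcal/mol on the way from the gas phase into a conductor-like polarizable continuum model of acetonitrile, at B3LYP-D3(BJ)/def2-SVP, in electronic energy: the two values count as about the same. With the second model, the barrier, counted from the reactant at its lowest located minimum, moves by 0.2 kcal/mol on the way from the gas phase into the SMD (solvation model based on density) continuum model of acetonitrile, at B3LYP-D3(BJ)/def2-SVP, in electronic energy: the two values count as about the same. Switch the solvent, and the barrier, counted from the reactant at its lowest located minimum, moves by 0.0 kcal/mol on the way from the gas phase into a conductor-like polarizable continuum model of toluene, at B3LYP-D3(BJ)/def2-SVP, in electronic energy: the two values count as about the same. With its second model, the barrier, counted from the reactant at its lowest located minimum, moves by 0.4 kcal/mol on the way from the gas phase into the SMD (solvation model based on density) continuum model of toluene, at B3LYP-D3(BJ)/def2-SVP, in electronic energy: the two values count as about the same.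

Where does the step lead? The step shows a reaction energy of -23.1 kcal/mol between the minima at the two ends of the path, in electronic energy at B3LYP-D3(BJ)/def2-SVP in the gas phase. The step has a reaction energy of -28.3 kcal/mol between the minima at the two ends of the path, in electronic energy at ωB97M-V/def2-TZVP//B3LYP-D3(BJ)/def2-SVP in the gas phase.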